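How high is the barrier of the step `Clc1cccc(-[n:7]2[n:3][n:1][c:8](-c3ccccc3)[n:2]2)c1>>Clc1cccc([N-:7][N+:2]#[C:8]c2ccccc2)c1.[N:3]#[N:1]`, and what does its transition state look like?

The forecaster could see the structures, the bonds that change, the level, the medium and what was asked; it could see no number of the calculation. The reactant holds a five-membered ring of N7, N3, N1, C8 and N2, with a chlorophenyl group on N7 and a phenyl group on C8. Two bonds break as drawn, C8-N1 and N7-N3. N3 and N1 leave as dinitrogen, while N7, N2 and C8 remain in one open chain that keeps both ring substituents. That chain is drawn with a formal negative charge on N7 and a formal positive charge on N2.

The step drawn here, read from left to right, is a loss of dinitrogen from a 2,5-disubstituted tetrazole to a nitrile imine.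

The forecaster reasoned that the barrier would depend mostly on the stability of the nitrile imine. It thought the phenyl group on C8 would conjugate with the developing fragment, and it thought the chlorophenyl group on N7 would spread the negative charge gathering there. It judged that the chlorine would help that spreading. Against this, the forecaster argued that nitrile imines were high-energy dipoles. It argued that the ring to be destroyed was strongly stabilized. It expected those two costs to outweigh the help of the substituents.

For the geometry, the forecaster reasoned that C8-N1 would be the weaker link because C8 would gain a triple bond to N2 and would already be stabilized by the phenyl group. C8-N1 should therefore be the longer of the two breaking bonds at the transition state. The forecaster reasoned that N7-N3 would stretch less because pushing charge onto N7 would be unfavourable. The forecaster pictured both bonds stretched and the dinitrogen not yet free at the transition state. It also assumed that the reaction would be uphill in energy. From these two points it concluded that the transition state would sit in the middle of the path.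

Now the calculation. Barriers are counted from the reactant at its lowest located minimum; unless something else is named they are given in free energy (harmonic, 1 M), in the gas phase, at PBE0-D3(BJ)/def2-SVP//B3LYP-D3(BJ)/def2-SVP. The calculation gives a barrier of 41.5 kcal/mol in free energy (harmonic, 1 M) above the reactant at its lowest located minimum at PBE0-D3(BJ)/def2-SVP//B3LYP-D3(BJ)/def2-SVP in the gas phase. The blind forecast of 35.0 kcal/mol for the barrier in free energy (harmonic, 1 M) above the reactant at its lowest located minimum at PBE0-D3(BJ)/def2-SVP//B3LYP-D3(BJ)/def2-SVP in the gas phase lies 6.5 kcal/mol under the calculated value. For the step from end to end it arrives at a reaction energy in free energy (harmonic, 1 M) between the separate, relaxed molecules of the two sides at PBE0-D3(BJ)/def2-SVP//B3LYP-D3(BJ)/def2-SVP in the gas phase that comes to 14.5 kcal/mol.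

As for the course of the step, the path runs in one stage, and the transition state has a single imaginary frequency of 407i cm-1.

The ring starts out with C8-N1 measuring 1.37 Å at the reactant end of the path, and the path carries this bond to C8-N1 measuring 1.79 Å at the transition state. The forecast of 2.05 Å for C8-N1 is 0.26 Å longer than the calculated value. The other breaking bond begins with N7-N3 measuring 1.33 Å at the reactant end of the path and reaches N7-N3 measuring 2.22 Å at the transition state. The forecast of 1.85 Å for N7-N3 is 0.37 Å shorter than the calculated value.

How far have the bonds come? For this question, by bond order is meant the Wiberg bond order in the IAO basis, by charge the IAO charge, at B3LYP-D3(BJ)/def2-SVP. The bond order of N7-N3 at the transition state, 0.28, is smaller than that of C8-N1, 0.52. Beside these stand a bond order of 1.85 for C8-N2 at the transition state and a bond order of 2.55 for N3-N1. C8-N1 makes up 88% of the stretching of the two breaking bonds in the imaginary mode, and N7-N3 makes up 12% of the stretching of the two breaking bonds in the imaginary mode. C8-N1 has made 60% of its change in bond order at the transition state, and N7-N3 has made 78% of its change in bond order. On average the two breaking bonds stand at 69% of their change in bond order, with a synchronicity of 0.87 at the transition state. The blind forecast that the transition state would be central does not hold: the transition state is late. For steps of this kind the more reliable ωB97M-V/def2-TZVP puts the reaction energy about 9 kcal/mol lower than PBE0-D3(BJ)/def2-SVP does, which would make it about +6 kcal/mol in free energy for this step.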